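`Clc1ccccc1[N:6]=[N+:8]=[N-:3].C/[CH:1]=[CH:9]\[N+](=O)[O-]`

A nitro group sits on C9 and a methyl group on C1, while N6 carries a benzene ring with a chlorine on the ring carbon next to the point of attachment: `Clc1ccccc1[N:6]=[N+:8]=[N-:3].C/[CH:1]=[CH:9]\[N+](=O)[O-]>>C[C@@H:1]1[N:6](c2ccccc2Cl)[N:8]=[N:3][C@@H:9]1[N+](=O)[O-]`. As drawn, from left to right, this step is a 1,3-dipolar cycloaddition of an azide to an alkene. Partner A is `[N-:3]=[N+:8]=[N:6]c1ccccc1Cl`, which bears N3, N6 and N8, and partner B is `C/[CH:1]=[CH:9]\[N+](=O)[O-]`, which bears C1 and C9.

Reading the two sides against each other shows the work to be done. N6-C1 forms and N3-C9 forms. The product holds a five-membered ring. C1-C9 and N6-N8 each drop to a single bond, and as drawn no bond breaks. In the product, N8 stands between N6 and N3, and the methyl and nitro groups stand on neighbouring ring carbons.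

What does the saddle point between these two structures look like? The optimised structure, with a single imaginary frequency of 386i cm-1, has N6-C1 at 2.07 Å and N3-C9 at 2.13 Å at the transition state.

How far has each new bond come by then? Bond orders are Wiberg bond orders in the IAO basis and charges are IAO charges, at B3LYP-D3(BJ)/def2-SVP. N6-C1 stands at 39% of its change in bond order at the transition state, and N3-C9 stands at 36% of its change in bond order. At the transition state, N6-C1 and N3-C9 are about equally far along, with a synchronicity of 0.95 at the transition state.

And the old double bond of partner B? The calculation has C1-C9 with a bond order of 1.43 at the transition state.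

Where does this structure lie between the two ends of the path? The transition state is early, and along the path the bonds change in one stage.

Which partner gives electrons to the other on the way up? The calculation places a net charge of 0.02 e on partner A at the transition state and a net charge of -0.02 e on partner B at the transition state.

What does it cost to bend each partner into shape? Energies enter at this point: what follows is electronic energy at ωB97M-V/def2-TZVP on geometries from B3LYP-D3(BJ)/def2-SVP in the gas phase, with each barrier counted from the complex of the two partners, wherever nothing else is named. The electronic distortion energy of partner A at B3LYP-D3(BJ)/def2-SVP in the gas phase, 21.0 kcal/mol, is larger than that of partner B, 9.2 kcal/mol. Once bent, the two partners meet with an electronic interaction energy of -20.0 kcal/mol between the two distorted partners at the transition state at B3LYP-D3(BJ)/def2-SVP in the gas phase.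

How high is the climb from the complex to the saddle point? The saddle point stands at a 21.9 kcal/mol barrier in electronic energy above the complex of the two partners at ωB97M-V/def2-TZVP//B3LYP-D3(BJ)/def2-SVP in the gas phase.

Where does the step end, once the ring has closed? The path closes with a reaction energy that comes to -21.8 kcal/mol in electronic energy between the minima at the two ends of the path at ωB97M-V/def2-TZVP//B3LYP-D3(BJ)/def2-SVP in the gas phase.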